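I write the step down: `C[C@@H:9]1[O:3][CH:6]=[C:4]1c1ccc([N+](=O)[O-])cc1>>C/[CH:9]=[C:4](/c1ccc([N+](=O)[O-])cc1)[CH:6]=[O:3]`. O3-C9 has to break. C4-C9 rises to a double bond. O3-C6 rises to a double bond. C6-C4 drops to a single bond. That is every change, and no bond forms between atoms that were apart.

I check the ring as drawn. It has four atoms: C9, O3, C6 and C4. C9 carries the methyl group, and C4 carries the aryl ring with the nitro group. Once opened, the chain runs from C9 through C4 and C6 to O3, and O3 ends up in an aldehyde group.

As drawn, from left to right, this step is a four-electron ring opening of a 2H-oxete.

Now I need a barrier, and I fix my frame. The saddle point and the minima on both sides were optimised at B3LYP-D3(BJ)/def2-SVP in gas phase. Every other level here is a single point on those same structures. That leaves me with open questions. What does a change of basis set do to the barrier? What does a change of functional do? What does a change of both do? And how high is the barrier at each level?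

Energies are given in electronic energy at B3LYP-D3(BJ)/def2-SVP in the gas phase, unless something else is named, and a barrier is counted from the minimum at the reactant end of the path.

I take the shifts before the barriers. I start with the change of basis set alone: set against B3LYP-D3(BJ)/def2-SVP, B3LYP-D3(BJ)/def2-TZVP//B3LYP-D3(BJ)/def2-SVP lowers the barrier, counted from the minimum at the reactant end of the path, by 1.6 kcal/mol, both in electronic energy in the gas phase. Next comes the change of functional alone: set against B3LYP-D3(BJ)/def2-SVP, PBE0-D3(BJ)/def2-SVP//B3LYP-D3(BJ)/def2-SVP raises the barrier, counted from the minimum at the reactant end of the path, by 4.1 kcal/mol, both in electronic energy in the gas phase. Then comes the change of both at once: set against B3LYP-D3(BJ)/def2-SVP, ωB97X-D/def2-TZVP//B3LYP-D3(BJ)/def2-SVP raises the barrier, counted from the minimum at the reactant end of the path, by 4.1 kcal/mol, both in electronic energy in the gas phase.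

Now I turn to the barriers themselves, in the same order. Keeping the structures of the saddle point and of the minima on both sides as B3LYP-D3(BJ)/def2-SVP gave them, the barrier in electronic energy above the minimum at the reactant end of the path in the gas phase is 27.6 kcal/mol at B3LYP-D3(BJ)/def2-SVP, 26.0 kcal/mol at B3LYP-D3(BJ)/def2-TZVP, 31.7 kcal/mol at PBE0-D3(BJ)/def2-SVP and 31.7 kcal/mol at ωB97X-D/def2-TZVP.

The far end of the path is still open. What reaction energy belongs to the ring-opened product at each level? The calculation gives a -19.7 kcal/mol reaction energy in electronic energy between the minima at the two ends of the path at B3LYP-D3(BJ)/def2-SVP in the gas phase. Over the same two minima I have a -20.4 kcal/mol reaction energy in electronic energy between the minima at the two ends of the path at B3LYP-D3(BJ)/def2-TZVP//B3LYP-D3(BJ)/def2-SVP in the gas phase. Then comes a -15.2 kcal/mol reaction energy in electronic energy between the minima at the two ends of the path at PBE0-D3(BJ)/def2-SVP//B3LYP-D3(BJ)/def2-SVP in the gas phase. I finish with a -17.4 kcal/mol reaction energy in electronic energy between the minima at the two ends of the path at ωB97X-D/def2-TZVP//B3LYP-D3(BJ)/def2-SVP in the gas phase.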